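What does exchanging one group on the aldehyde do to the barrier and the transition state of its cycloaddition with the diene `C=C/C=C/C`?

The single change is this: the 3-furyl group of the aldehyde `O=CCc1ccoc1` takes the place of the 3,5-difluorophenyl group of the aldehyde `O=CCc1cc(F)cc(F)c1`. A five-membered ring with one oxygen atom replaces a six-membered carbon ring with two fluorine atoms, and the diene stays as it is. For the 3-furyl member the reaction as drawn is `C/[CH:9]=[CH:5]/[CH:4]=[CH2:8].c1cc(C[CH:6]=[O:2])co1>>C[C@@H:9]1[CH:5]=[CH:4][CH2:8][C@H:6](Cc2ccoc2)[O:2]1`.

Two bonds form. C8-C6 joins the methylene end of the diene to the carbonyl carbon, and C9-O2 joins the methyl-bearing end of the diene to the carbonyl oxygen. C6-O2, C4-C8 and C5-C9 drop to single bonds, C4-C5 rises to a double bond, and a six-membered ring closes. The varied group stands on none of these atoms: it is attached to the methylene carbon on C6, one atom removed from a reacting atom that gains a bond.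

Does a group in this position touch the barrier? What happens at C8-C6, the new bond at C6, and what happens at C9-O2? Where does the step end?

The barrier comes into view with the energies. What follows is electronic energy at ωB97M-V/def2-TZVP on geometries from B3LYP-D3(BJ)/def2-SVP in the gas phase, with each barrier counted from the separated molecules, wherever nothing else is named. Going through the exchange, from the 3,5-difluorophenyl member to the 3-furyl member the barrier in electronic energy above the separated molecules at ωB97M-V/def2-TZVP//B3LYP-D3(BJ)/def2-SVP in the gas phase goes up by 1.8 kcal/mol, from 19.7 kcal/mol to 21.5 kcal/mol.

Now the transition states, one member at a time. By bond order is meant the Wiberg bond order in the IAO basis, at B3LYP-D3(BJ)/def2-SVP. The 3,5-difluorophenyl member has an endo transition state, with the reacting atoms in a ring of six atoms. The 3-furyl member has an endo transition state, with the reacting atoms in a ring of six atoms.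

Which of the two new bonds has come further in each? For the group on the six-membered ring, C8-C6 is further along than C9-O2 at the transition state of the 3,5-difluorophenyl member. Turning to the furan-bearing aldehyde, C8-C6 is further along than C9-O2 at the transition state of the 3-furyl member.

Set bond by bond beside each other, the two members are about the same in the C8-C6 distance, the C9-O2 distance, the share of its change in bond order that C8-C6 has made and the share of its change in bond order that C9-O2 has made, all at the transition state. As for the place of the saddle point on the path, the transition state is central in both members.

The step ends at the ring `C[C@@H]1C=CC[C@H](Cc2ccoc2)O1` or at its counterpart `C[C@H]1C=CC[C@@H](Cc2cc(F)cc(F)c2)O1`, and the reaction energy in electronic energy between the separate, relaxed molecules of the two sides at ωB97M-V/def2-TZVP//B3LYP-D3(BJ)/def2-SVP in the gas phase for the 3,5-difluorophenyl member, -30.5 kcal/mol, is lower than that for the 3-furyl member, -29.2 kcal/mol.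

How does the pair look with the method that supplied the geometries? The barrier in electronic energy above the separated molecules at B3LYP-D3(BJ)/def2-SVP in the gas phase for the 3,5-difluorophenyl member, 13.1 kcal/mol, is lower than that for the 3-furyl member, 16.1 kcal/mol.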